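The forecaster could see the structures of the two molecules and of the product, along with the bonds that change. It could see no length, no bond order, no orbital energy and no barrier.

The step on the page is `C=CC[N:1]=[N+:2]=[N-:5].CN(C)[C:3]#[C:6]C>>C=CC[n:1]1[n:2][n:5][c:3](N(C)C)[c:6]1C`.

As drawn, from left to right, this step is a 1,3-dipolar cycloaddition of an azide to an alkyne.

Partner A is `C=CC[N:1]=[N+:2]=[N-:5]`, which bears N1, N2 and N5, and partner B is `C[C:6]#[C:3]N(C)C`, which bears C3 and C6.

In partner A the three nitrogens form a chain, and the allyl group hangs on N1. In partner B a triple bond joins C3 to C6, with the dimethylamino group on C3 and a methyl group on C6. Two new bonds form, N1-C6 and N5-C3, and the drawing fixes which end meets which. The product is a five-membered ring that runs from N1 to N2, on to N5, to C3, to C6 and back to N1. The allyl group stays on N1 with its carbon-carbon double bond untouched.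

The forecaster reasoned that the dimethylamino group on C3 would enrich the triple bond and place electron density on the remote carbon C6. It reasoned that C6 would then be the nucleophilic end and C3 the comparatively electrophilic one. The forecaster mistook N1 for the better acceptor site, which in an azide is the terminal nitrogen, here N5. On that premise, the contact between C6 and N1 should carry the transition state. N1-C6 was thought to be well along at that point. N5-C3 would stay clearly longer, since the terminal nitrogen should swing in only once charge had passed to the azide.

The forecaster expected the activated alkyne to give a barrier lower than that of a simple alkyl-substituted alkyne. It reasoned that bending the azide, bending the alkyne ends and the gas-phase setting would still exact a cost in free energy. The forecaster judged the transition state central, with one bond largely formed and the other barely begun.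

Where do the two new bonds stand at the saddle point? The optimised structure has an N1-C6 distance of 2.17 Å at the transition state. The forecast of 2.05 Å for N1-C6 proved 0.12 Å too short, which counts as a hit. The other forming bond shows an N5-C3 distance of 2.25 Å. The forecast of 2.60 Å for N5-C3 proved 0.35 Å too long. N1-C6 at the transition state, 2.17 Å, is shorter than N5-C3, 2.25 Å. Once the ring has closed, the same pair shows an N1-C6 distance of 1.37 Å at the product end of the path and an N5-C3 distance of 1.36 Å.

How far have the bonds come in electronic terms? Charges are IAO charges and bond orders are Wiberg bond orders in the IAO basis, at B3LYP-D3(BJ)/def2-SVP. The forming pair shows N1-C6 with a bond order of 0.28 at the transition state and N5-C3 with a bond order of 0.27. The bonds already present in the partners stand at N1-N2 with a bond order of 1.44, N2-N5 with a bond order of 2.09 and C6-C3 with a bond order of 2.38. On average the two forming bonds stand at 22% of their change in bond order. N1-C6 and N5-C3 are about equally far along at the transition state. The blind forecast that the transition state would be central does not hold: the transition state is early.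

Does the path break into parts? Along the path the bonds change in one stage, and along the path N1-C6 and N5-C3 change together.

Which pairing of frontier orbitals lies closer? Partner A has the HOMO of partner A at -7.1 eV at B3LYP-D3(BJ)/def2-SVP and the LUMO of partner A at -0.8 eV at B3LYP-D3(BJ)/def2-SVP. Partner B has the HOMO of partner B at -5.2 eV at B3LYP-D3(BJ)/def2-SVP and the LUMO of partner B at 1.5 eV at B3LYP-D3(BJ)/def2-SVP. The gap from the HOMO of partner B to the LUMO of partner A at B3LYP-D3(BJ)/def2-SVP, 4.5 eV, is smaller than the gap from the HOMO of partner A to the LUMO of partner B at B3LYP-D3(BJ)/def2-SVP, 8.6 eV.

What remains is the energy. The setting, unless another is named: free energy (low modes after Grimme, 1 M), ωB97M-V/def2-TZVP//B3LYP-D3(BJ)/def2-SVP, the gas phase, with a barrier measured from the complex of the two partners. Closure of the ring comes with a reaction energy of -66.5 kcal/mol in free energy (low modes after Grimme, 1 M) between the minima at the two ends of the path at ωB97M-V/def2-TZVP//B3LYP-D3(BJ)/def2-SVP in the gas phase. On the way there the step has to pass a barrier that comes to 29.3 kcal/mol in free energy (low modes after Grimme, 1 M) above the complex of the two partners at ωB97M-V/def2-TZVP//B3LYP-D3(BJ)/def2-SVP in the gas phase. The blind forecast of 21.0 kcal/mol for the barrier in free energy (low modes after Grimme, 1 M) above the complex of the two partners at ωB97M-V/def2-TZVP//B3LYP-D3(BJ)/def2-SVP in the gas phase proved 8.3 kcal/mol too low.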